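Notes to self on one fragmentation. In `C=[CH:9][C:8](O)(N(C)N)[OH:6]` the atoms to watch are C8 and C9. C8 carries four groups and no hydrogen: two hydroxyl groups, a nitrogen and a vinyl group. One of the two hydroxyl groups is O6-H6, and the other has no label because none of its bonds changes. The nitrogen on C8 bears a methyl group and an amino group. C9 is the inner carbon of the vinyl group: it is bonded to C8, to one hydrogen and, by the double bond, to a methylene end. The reactant is neutral and has no ring.

The step as drawn: `C=[CH:9][C:8](O)(N(C)N)[OH:6]>>C=[CH2:9].CN(N)[C:8](O)=[O:6]`. What is called its class here: steps of two public data sets, computed anew, whose bonds form, break and change in order between the same elements and in the same pattern as this one's.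

One molecule gives two. Three of the changes are plain from the labels: C9-H6 forms, O6-H6 breaks and C8-C9 breaks. The fourth is at the oxygen that gives up its hydrogen: C8-O6 rises to a double bond. All four belong to the same step, and the hydrogen H6 travels from O6 to C9 in it. At the saddle point C8, C9, H6 and O6 form a ring of four atoms. The second hydroxyl group and the nitrogen stay on C8 throughout, and the vinyl double bond stays in place between C9 and the methylene end. The products are ethene, where C9 now bears the former H6 in place of C8, and a carbamic acid, where C8 bears a double bond to O6 alongside the second hydroxyl group and the nitrogen with its methyl and amino groups.

Electronic energies in the gas phase, barriers from the minimum at the reactant end of the path; both levels on geometries from B3LYP-D3(BJ)/def2-SVP. +0.1 kcal/mol: by so much this step's barrier moves from B3LYP/def2-SVP, 57.9 kcal/mol, to B3LYP-D3(BJ)/def2-SVP, 58.0 kcal/mol. Eight of ten of the 194 steps of its class computed alike show a move between -0.4 kcal/mol and +0.4 kcal/mol, with a median of 0.0 kcal/mol: this step lies inside that span. A small median move, 0.0 kcal/mol: what counts on a next step of this class computed alike is the allowance, 0.4 kcal/mol around the barrier at B3LYP/def2-SVP with the median added: it held in eight of ten or more of these steps. For this step too the sum came within the allowance: 57.9 kcal/mol, 0.1 kcal/mol from its barrier at B3LYP-D3(BJ)/def2-SVP; with nothing added the two barriers lie 0.1 kcal/mol apart; this step is one of the 194 steps counted.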